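What sits at the atoms that react? In `C=[N:3][CH3:8]`, N3 carries a methylene group through a double bond and the methyl group C8 through a single bond. In `C/[N:7]=[CH:5]/O`, N7 carries a methyl group through a single bond and C5 through a double bond, and C5 bears one hydrogen and a hydroxyl group. Neither molecule holds a ring, and no formal charge is drawn on any atom. The step as drawn is `C=[N:3][CH3:8].C/[N:7]=[CH:5]/O>>C=[N:3][CH:5](O)[N:7](C)[CH3:8]`.

What is called its class here: steps of two public data sets, computed anew, whose bonds form, break and change in order between the same elements and in the same pattern as this one's.

Which bonds form and which break? Two bonds form and one breaks. C5-N3 forms, joining N3 to the carbon that bears the hydroxyl group. N7-C8 forms and C8-N3 breaks, so the methyl group C8 leaves one nitrogen and ends on the other, with its three hydrogens unchanged.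

What happens to the double bond at C5? C5-N7 drops to a single bond. The double bond between N3 and the methylene group stands on both sides of the arrow as drawn.

How are the reacting atoms linked at the saddle point? There N3, C5, N7 and C8 form a ring of four atoms, in that order.

What is new in the product, `C=[N:3][CH:5](O)[N:7](C)[CH3:8]`? C5 now bears two nitrogens, N3 and N7, as well as its hydroxyl group and hydrogen, and N7 bears two methyl groups.

The geometries come from B3LYP-D3(BJ)/def2-SVP; the barriers, electronic energies in the gas phase, count from the separated molecules. At M06-2X/def2-TZVP this step's barrier is 74.5 kcal/mol, at ωB97M-V/def2-TZVP 73.7 kcal/mol: a move by -0.8 kcal/mol. The 106 steps of its class computed alike show -0.8 kcal/mol in the median for that change, eight of ten between -1.7 kcal/mol and 0.0 kcal/mol: this step lies inside that span. Add the class's median to a barrier at M06-2X/def2-TZVP: in eight of ten or more of these steps the sum lay within 0.9 kcal/mol of the barrier at ωB97M-V/def2-TZVP; on a next step of the class allow for as much. For this step the sum is 73.7 kcal/mol and the barrier at ωB97M-V/def2-TZVP 73.7 kcal/mol: 0.0 kcal/mol apart, within the allowance; taken as it is, the barrier at M06-2X/def2-TZVP misses that at ωB97M-V/def2-TZVP by 0.8 kcal/mol; this step is itself among the 106 steps counted.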